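In the step `[Pd+:1](<-[OH:6][B-:5]1(OCCO1)[c:2]1ccc(cc1)F)(<-[P:3](C(C)(C)C)(C(C)(C)C)c1c(-c2ccccc2)cccc1)[c:4]1nn(c2ncccc21)[C@@H]1CCCCO1>>[Pd:1]([c:2]1ccc(F)cc1)(<-[P:3](c1ccccc1-c1ccccc1)(C(C)(C)C)C(C)(C)C)([c:4]1nn(c2ncccc21)[C@H]1OCCCC1)<-[OH:6][B:5]1OCCO1`, Pd1-C2 forms and C2-B5 breaks. The step is a transmetalation from boron to palladium. Pd1, drawn with a positive charge, holds P3, O6 and C4, the last a carbon of a fused pyrazole and pyridine ring system whose pyrazole nitrogen carries a tetrahydropyranyl ring. B5, drawn with a negative charge, holds the hydroxyl oxygen O6, a fluorophenyl ring and the two oxygens of a five-membered ring. P3 belongs to biphenylyl di-tert-butylphosphine. At the start C2 is bound to B5 and already reaches the fourth site on Pd1. Behind the coordinates and energies stands OrbMol v2 (a neural network potential).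

The forecaster read the start as a cationic palladium centre and an anionic four-coordinate boronate held together by the bridging hydroxyl O6, with C2 already leaning on Pd1 opposite P3, and judged that much of the geometric reorganisation had been paid for. The step looked like a shift of C2 from boron onto palladium that opened the four-membered Pd1-O6-B5-C2 ring. The electron-rich ipso carbon seemed ready to attack the electrophilic metal, and the cost was placed in the strained ring and the weakening C2-B5 bond, which pointed to a modest barrier. The tert-butyl groups and the biaryl arm were taken as almost passive, C4 as staying opposite O6, and the tetrahydropyranyl group as a spectator. The collapse of charge separation, with boron turning neutral and trigonal among its oxygen donors and palladium gaining a strong covalent aryl bond, promised a strongly downhill step in the gas phase. That gain was held to be partly offset, as O6 became a weak donor through a neutral boron ester and the aryl ended opposite the phosphine, an arrangement unfavourable to both. A downhill step suggested a fairly early saddle point, with C2 already near bonding distance to Pd1 and the C2-B5 bond well stretched.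

Gas-phase electronic energy is meant, measured from the first minimum. The computation yields a barrier of 7.9 kcal/mol. The path started from a single initial conformer. The forecast of 10.0 kcal/mol for the barrier came out 2.1 kcal/mol too high. The step ends 4.8 kcal/mol below its start, which leaves a return barrier of 12.7 kcal/mol. For end minus start the forecast was -14.0 kcal/mol, 9.2 kcal/mol too low. The potential stands in for ωB97M-V/def2-TZVPD. Pd1-C2 moves from 2.33 Å through 2.14 Å at the saddle to 2.03 Å, and C2-B5 passes from 1.64 Å in the first minimum to 1.98 Å at the saddle. The guess of 2.20 Å for the forming bond at the transition state ended up 0.06 Å too long, and the guess of 1.90 Å for the breaking bond at the saddle point came out 0.08 Å too short. B5-O6 moves from 1.56 Å in the first minimum to 1.46 Å at the saddle point and to 1.39 Å in the second minimum. Pd1-O6 is 2.13 Å in the first minimum and 2.17 Å in the transition structure, and Pd1-C4 is 1.97 Å at all three points. At the transition state the four atoms on Pd1 pair off, C2 across from P3 and O6 across from C4. The angle P3-Pd1-C2 is 178° at the saddle and 177° in the second minimum, and the angle C4-Pd1-C2 passes from 102° through 89° at the transition state to 83°. Just this one step of the cycle was calculated.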